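A: Start with the drawn reactant, `Oc1ccc(/[CH:5]=[CH:6]/[CH:2]=[CH:1]\[CH:4]=[CH2:3])cc1`. It is an open chain of six carbons with three double bonds, running C5, C6, C2, C1, C4, C3. C5 carries the hydroxyphenyl ring, with the hydroxy group para to the chain. C3 is an unsubstituted methylene end.

B: And the middle double bond, C1-C2, is drawn cis, while C6-C5 is drawn trans. What does the product look like?

A: `Oc1ccc([C@H:5]2[CH2:3][CH:4]=[CH:1][CH:2]=[CH:6]2)cc1`. The two chain ends are joined, so a six-membered carbocycle is drawn there, and the aryl group now sits on a carbon with four single bonds, C5, which becomes a stereocentre.

B: Take the bonds one at a time.

A: C3-C5 forms; it is the only new bond. C3-C4 drops to a single bond. C1-C2 drops to a single bond. C6-C5 drops to a single bond. In exchange, C4-C1 rises to a double bond, and C2-C6 rises to a double bond. Nothing breaks outright.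

B: So three double bonds become two plus one new single bond, within one molecule. The phenol ring itself is untouched as drawn?

A: Yes, its atoms carry no labels and its bonds are the same on both sides.

B: Then the open questions. How high is the barrier for closing the chain? And how does that number differ from one level to the next when the structures are kept?

A: A convention before any energy: what follows is electronic energy at B3LYP-D3(BJ)/def2-SVP in the gas phase wherever nothing else is named, with each barrier counted from the reactant at its lowest located minimum. The saddle point and both minima were optimised at that level; every other level is a single point on those structures.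

B: Begin with the geometry's own level.

A: For the closure the calculation finds a barrier in electronic energy above the reactant at its lowest located minimum at B3LYP-D3(BJ)/def2-SVP in the gas phase that comes to 28.3 kcal/mol. The product side comes out with a reaction energy in electronic energy between the separate, relaxed molecules of the two sides at B3LYP-D3(BJ)/def2-SVP in the gas phase that comes to -9.5 kcal/mol.

B: Next in the list of names?

A: The ring closure then has a barrier in electronic energy above the reactant at its lowest located minimum at PBE0-D3(BJ)/def2-TZVP//B3LYP-D3(BJ)/def2-SVP in the gas phase that comes to 27.3 kcal/mol. Its companion is a reaction energy in electronic energy between the separate, relaxed molecules of the two sides at PBE0-D3(BJ)/def2-TZVP//B3LYP-D3(BJ)/def2-SVP in the gas phase that comes to -12.8 kcal/mol.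

B: Then the two range-separated names. What do they give for the same saddle point?

A: One of them yields a barrier in electronic energy above the reactant at its lowest located minimum at ωB97M-V/def2-TZVP//B3LYP-D3(BJ)/def2-SVP in the gas phase that comes to 29.4 kcal/mol. As for the shift, going from B3LYP-D3(BJ)/def2-SVP to ωB97M-V/def2-TZVP//B3LYP-D3(BJ)/def2-SVP, in electronic energy in the gas phase, raises the barrier, counted from the reactant at its lowest located minimum, by 1.1 kcal/mol. Beside it stands a reaction energy in electronic energy between the separate, relaxed molecules of the two sides at ωB97M-V/def2-TZVP//B3LYP-D3(BJ)/def2-SVP in the gas phase that comes to -15.3 kcal/mol.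

B: And the remaining one?

A: There the closure shows a barrier in electronic energy above the reactant at its lowest located minimum at ωB97X-D/def2-TZVP//B3LYP-D3(BJ)/def2-SVP in the gas phase that comes to 30.0 kcal/mol, along with a reaction energy in electronic energy between the separate, relaxed molecules of the two sides at ωB97X-D/def2-TZVP//B3LYP-D3(BJ)/def2-SVP in the gas phase that comes to -13.7 kcal/mol.

B: Its shift against the geometry's own level?

A: Going from B3LYP-D3(BJ)/def2-SVP to ωB97X-D/def2-TZVP//B3LYP-D3(BJ)/def2-SVP, in electronic energy in the gas phase, raises the barrier, counted from the reactant at its lowest located minimum, by 1.7 kcal/mol.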